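Which bonds have to be made and which have to be broken in `CO[B:1](OC)[CH2:5]/[CH:9]=[CH:6]/c1ccccn1>>CO[B:1](OC)[C@H:6](c1ccccn1)[CH:9]=[CH2:5]`? Look at boron and you have your answer: B1-C6 forms and B1-C5 breaks.

The step drawn here, read from left to right, is a 1,3-borotropic shift of an allylboron compound.

Now read the left-hand structure with me, atom by atom. What does boron carry? B1 bears two methoxy groups, bonded through their oxygens, and its third bond goes to carbon. That carbon is C5, a methylene group with two hydrogens. C5 is joined by a single bond to C9, and C9 is joined by a double bond to C6. C9 and C6 each carry one hydrogen. And what else stands on C6? You find a pyridine ring there, attached through the ring carbon next to the ring nitrogen.

Turn to the right-hand structure. Where is boron now? B1 is bonded to C6, and both methoxy groups are still on it, so boron again has three bonds: two to oxygen and one to carbon. What does C6 bear now? It has four different groups: boron, the pyridine ring, one hydrogen and C9. The structure is drawn with a defined configuration at C6, and this stereocentre has no counterpart on the left. C5 has lost its bond to boron and stands as a terminal methylene group, still with its two hydrogens. C9 keeps its one hydrogen, and C9 and C5 make up a vinyl group on C6.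

What happens along the three carbons between the two structures? C5-C9 rises to a double bond. C9-C6 drops to a single bond. So the double bond changes place along the chain of C5, C9 and C6, and boron passes from one end of that chain to the other.

Count the changes, then. One bond to boron forms, one bond to boron breaks, and two carbon-carbon bonds change their order. The bonds within the pyridine ring and the methoxy groups stay as drawn. Both structures are neutral, and no atom in either carries a formal charge.

Energies are electronic, at B3LYP-D3(BJ)/def2-SVP in the gas phase, counted from the minimum at the reactant end of the path; how far a bond has come means the share made of its change in Wiberg bond order between the path's two ends. 39.2 kcal/mol up to the saddle point, +8.8 kcal/mol from end to end of the path. At the saddle point B1-C6 measures 1.88 Å (bond order 0.47) and B1-C5 measures 2.00 Å (bond order 0.39). On the mean the two forming and breaking bonds have come 56% of their way at the saddle point; the 52 steps of its class computed alike show a median of 54%, eight of ten between 51% and 58%: this step lies inside that span. Up to a reaction energy of +5.4 kcal/mol, their median, these steps make up the less uphill half, with saddle points at a median of 53%; the other half at 54%: within a point of each other: in this class the two halves do not part; this step is of the more uphill half. Three classes, computed alike and ordered by their median reaction energies, each with that median and, behind it, the median of how far the bonds have come at its saddle points: an addition of a singlet carbene to an alkyne (a cyclopropene forms), 83 steps: -66.5 kcal/mol, 25%; a transfer of two hydrogens from an amine borane to an imine, 53 steps: -19.8 kcal/mol, 38%; this step's class, 52 steps: +5.4 kcal/mol, 54%. On a next step of this step's class allow for 4 points to either side of the class's median: eight of ten or more of its steps lie within that.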